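Which groups sit on the reacting atoms? The drawing gives them: `CC(C)O[c:3]1[n:4][n:1][cH:5][n:9][n:7]1.CO[C:6]#[CH:11]>>CO[C:6]1=[CH:11][C@H:5]2[N:1]=[N:4][C@:3]1(OC(C)C)[N:7]=[N:9]2`.

As drawn, from left to right, this step is a Diels-Alder reaction of an azine with an alkyne.

What are the two molecules? The azine `CC(C)O[c:3]1[n:4][n:1][cH:5][n:9][n:7]1` is a six-membered ring of four nitrogen atoms and two carbon atoms. C3 carries an isopropoxy group and has N4 and N7 as ring neighbours. C5 carries a hydrogen and has N1 and N9 as ring neighbours. The alkyne `[CH:11]#[C:6]OC` has a methoxy group on C6 and a hydrogen on C11.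

Which bonds change? Two bonds form: C3-C6 joins the two carbons that carry oxygen, and C5-C11 joins the two that carry hydrogen. C6-C11 drops to a double bond. C3-N4, C3-N7, N1-C5 and N9-C5 each drops to a single bond, while N4-N1 and N7-N9 each rises to a double bond.

What is new in the product? In `CO[C:6]1=[CH:11][C@H:5]2[N:1]=[N:4][C@:3]1(OC(C)C)[N:7]=[N:9]2`, C3 and C5 are bridgehead carbons linked by three bridges of two atoms each. C3 now bears a carbon neighbour beside its oxygen and two nitrogens, and C5 bears a carbon neighbour beside its hydrogen and two nitrogens.

The geometries come from B3LYP-D3(BJ)/def2-SVP; the barriers, electronic energies in the gas phase, count from the separated molecules. At B3LYP-D3(BJ)/def2-SVP this step's barrier is 11.6 kcal/mol, at B3LYP-D3(BJ)/def2-TZVP 15.9 kcal/mol: a move by +4.3 kcal/mol. In its class 182 steps are computed alike, median move +3.0 kcal/mol; eight of ten moves range from +2.5 kcal/mol to +4.0 kcal/mol: this step lies over the upper end of that span. The B3LYP-D3(BJ)/def2-TZVP barrier of a next step computed alike is estimated from its B3LYP-D3(BJ)/def2-SVP barrier by adding the class's median, and 1.0 kcal/mol is the allowance: among the steps counted the allowance covered eight of ten or more. Taken as it is, this step's barrier at B3LYP-D3(BJ)/def2-SVP misses the one at B3LYP-D3(BJ)/def2-TZVP by 4.3 kcal/mol; the median puts the sum at 14.6 kcal/mol, a distance of 1.3 kcal/mol: outside the allowance. This step is not among the 182 steps counted.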